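Which bonds does the step `O=c1o[cH:6][cH:2][cH:7][cH:5]1.C[C:1](C=O)=[CH2:4]>>C[C@@:1]1(C=O)[C@H:6]2OC(=O)[C@H:5]([CH:7]=[CH:2]2)[CH2:4]1` make and break, what stands at its reacting atoms, and what does the calculation say of it and of a further step of its class?

As drawn, from left to right, this step is a Diels-Alder reaction of a 2-pyrone with an alkene.

The bonds to be made are C5-C4 and C6-C1. The bonds that give way are the double bonds C4-C1, C5-C7 and C2-C6: each drops to a single bond, and C7-C2 rises to a double bond.

The left side holds two molecules. The pyrone `O=c1[cH:5][cH:7][cH:2][cH:6]o1` is a six-membered ring of five carbons and one oxygen, with a carbonyl group on a carbon beside that oxygen. Its ring oxygen is bonded to C6 and its carbonyl carbon to C5, and the chain C6, C2, C7, C5 closes the ring. C6 and C5 each carry one hydrogen. The alkene `[CH2:4]=[C:1](C)C=O` has its double bond between C1 and C4. C1 carries a methyl group and a formyl group, and C4 is a methylene end.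

The right side holds one molecule, the bridged cyclic ester `C[C@:1]1(C=O)[CH2:4][C@H:5]2[CH:7]=[CH:2][C@@H:6]1OC2=O`. C5 and C6 are its bridgeheads, joined through C7 and C2, through the carbonyl carbon and the ring oxygen, and through C4 and C1. C1 is bonded to four carbons: those of the methyl and formyl groups, C4 and C6.

Only the level of the energy changes: the geometries are those of B3LYP-D3(BJ)/def2-SVP; electronic energies in the gas phase are used throughout; reaction energies are differences between the separate, relaxed molecules of the two sides.

The reaction energy of this step is -10.6 kcal/mol at B3LYP/def2-SVP, -20.4 kcal/mol at B3LYP-D3(BJ)/def2-SVP: the reaction energy shifts by -9.8 kcal/mol.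

For this class (317 counted steps), the median shift is -10.4 kcal/mol and eight of ten fall between -12.2 kcal/mol and -8.8 kcal/mol; among those counted, this step lies inside that span.

As to a further step of the class, take 10.4 kcal/mol off the value at B3LYP/def2-SVP, and the result estimates its reaction energy at B3LYP-D3(BJ)/def2-SVP, allowing 1.8 kcal/mol (how far the span above reaches from its median); that margin is on the change of level alone.

Worked on this step, -10.6 kcal/mol less 10.4 kcal/mol makes -21.0 kcal/mol, against -20.4 kcal/mol at B3LYP-D3(BJ)/def2-SVP; 0.6 kcal/mol apart, inside the margin.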